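The forecaster had before it only the drawn structures, the list of bonds that change, and the question asked; no length, no energy and no bond order of the calculation was available to it. The reactant `C=[C:5]=[CH:3][CH:1]=[O:7]` is an open chain in which an aldehyde group, C1 and O7, is joined through C3 to the central allene carbon C5. The product `C=[C:5]1[O:7][CH:1]=[CH:3]1` is a ring of four atoms made of C5, O7, C1 and C3, with a methylene group left outside the ring on C5. As drawn, C5-O7 forms. C3-C5 drops to a single bond. C1-C3 rises to a double bond. C1-O7 drops to a single bond.

From these structures the forecaster reasoned that a carbonyl double bond would be traded for a carbon-oxygen single bond inside a small ring bearing several trigonal carbons. The forecaster concluded that the step should cost energy overall. It reasoned that a transition state of such a step should look like the product, so the forecaster expected the new bond to be fairly short there, yet longer than in the finished ring. The forecaster thought that a chain staying close to flat could let an oxygen lone pair reach the central carbon, which it expected to ease the closure. Even so, the forecaster judged that closing the ring while giving up the carbonyl pi bond should be costly.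

The geometry comes up as the opening question. The reacting atoms form a ring of four atoms at the saddle point, and the path has a single stage. The optimised structure has C5-O7 at 1.95 Å at the transition state, to be set beside C5-O7 at 1.43 Å at the product end of the path. The blind forecast of 1.92 Å for C5-O7 at the transition state came out 0.03 Å too short, which counts as a hit.

How far the bonding has moved at this point needs a convention: bond orders are Wiberg bond orders in the IAO basis and charges are IAO charges, at B3LYP-D3(BJ)/def2-SVP. The ring-closing contact shows a bond order of 0.48 for C5-O7 at the transition state, and C5-O7 stands at 47% of its change in bond order. Along the carbon chain the analysis yields a bond order of 1.37 for C3-C5 and a bond order of 1.37 for C1-C3, while the former carbonyl retains a bond order of 1.45 for C1-O7. On the position of the saddle point along the path, the blind forecast that the transition state would be late does not hold: the saddle point is central.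

The charges on the two atoms that join can be followed as pairs. The central carbon carries 0.10 e on C5 at the reactant end of the path and 0.24 e on C5 at the transition state. The oxygen carries -0.38 e on O7 at the reactant end of the path and -0.40 e on O7 at the transition state.

What remains is the energy. Throughout, energies are given in electronic energy at M06-2X/def2-TZVP//B3LYP-D3(BJ)/def2-SVP in the gas phase, unless something else is named, and a barrier is counted from the minimum at the reactant end of the path. Across the whole step the calculation finds a reaction energy of 12.8 kcal/mol in electronic energy between the minima at the two ends of the path at M06-2X/def2-TZVP//B3LYP-D3(BJ)/def2-SVP in the gas phase. The climb to the saddle point comes out as a barrier of 42.0 kcal/mol in electronic energy above the minimum at the reactant end of the path at M06-2X/def2-TZVP//B3LYP-D3(BJ)/def2-SVP in the gas phase. As to its height, the blind forecast of 38.0 kcal/mol for the barrier in electronic energy above the minimum at the reactant end of the path at M06-2X/def2-TZVP//B3LYP-D3(BJ)/def2-SVP in the gas phase came out 4.0 kcal/mol too low.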